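`O=[C:3]1[CH2:7][CH:6]=[C:1](C2CCC2)[CH2:4][O:5]1`

Two bonds have to break: C7-C3 and C4-O5. Around them, three bonds rise to double bonds, C7-C6, C1-C4 and O5-C3, and C6-C1 drops to a single bond. As drawn, no pair of atoms gets newly joined, and every change sits on one ring.

The whole reaction: `O=[C:3]1[CH2:7][CH:6]=[C:1](C2CCC2)[CH2:4][O:5]1>>O=[C:3]=[O:5].C1CC([C:1]([CH:6]=[CH2:7])=[CH2:4])C1`. One molecule goes to two.

The reactant, `O=[C:3]1[CH2:7][CH:6]=[C:1](C2CCC2)[CH2:4][O:5]1`, is a six-membered ring ester with a cyclobutyl ring attached. Walking round the labelled atoms: C3 is the carbonyl carbon, bonded to the ring oxygen O5 and to the methylene carbon C7. C7 links to C6, and C6 is double-bonded to C1. C1 links on to the methylene carbon C4, and C4 is bonded to O5, which brings the walk back to C3. Besides the carbonyl oxygen, the ring has one substituent, the cyclobutyl group on C1. C4 and C7 hold two hydrogens each, C6 holds one.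

Now where everything ends up. The ring atoms split four to two: C7, C6, C1 and C4 on one side, C3 and O5 on the other. C3 leaves with O5 and its carbonyl oxygen as carbon dioxide, `O=C=O`. The four carbons left behind make up the diene `[CH2:7]=[CH:6][C:1](=[CH2:4])C1CCC1`. C7 and C4 are its two methylene ends, and C6 and C1 are its inner carbons. No hydrogen moves: C7 and C4 keep two each, C6 keeps its one. The cyclobutyl group stays on C1, next to C6, and none of the bonds in that four-membered ring change.

A card of this reaction's class is counted over 34 reactions that we have computed ourselves, each with a path that joins its two ends; each is, as drawn, a retro-hetero-Diels-Alder loss of carbon dioxide from a 3,6-dihydro-2-pyranone to a diene; all of them start from a 3,6-dihydro-2-pyranone with a group at position 5. At ωB97M-V/def2-TZVP//B3LYP-D3(BJ)/def2-SVP in the gas phase, all energies are electronic; a barrier counts from the minimum at the reactant end of the path. From 44.6 kcal/mol to 47.2 kcal/mol run the middle eight tenths of the card's barriers; the median of all is 46.3 kcal/mol. How far such an estimate carries, the members show: left out in turn and given the median of the others, they are missed by 0.8 kcal/mol on the mean; for 85% of them the estimate lies within two kcal/mol. Left out in its turn, this reaction is given 46.3 kcal/mol. Calculated, the barrier is 46.4 kcal/mol. That lies inside the span of the card's middle eight tenths. The estimate missed by 0.1 kcal/mol, too low; that is smaller than the card's mean error of 0.8 kcal/mol. At the saddle point, C7-C3: between 1.77 Å and 1.82 Å in eight of ten of the card's reactions, 1.79 Å by the card's estimate, 1.78 Å in the calculation; C4-O5: between 2.13 Å and 2.18 Å in eight of ten of the card's reactions, 2.16 Å by the card's estimate, 2.18 Å in the calculation. By how far its bonds have changed, this is a central transition state.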